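In `C[C:3]#[CH:7].Clc1cccc([S:2][OH:6])c1>>C[C:3](=[CH2:7])[S@:2](c1cccc(Cl)c1)=[O:6]`, two bonds have to form, C7-H6 and C3-S2, and one has to break, O6-H6. What can be read off before any energy enters? On the left, C3 carries the methyl group, C7 carries a hydrogen, and C7-C3 is drawn triple. S2 carries the chlorinated benzene ring and O6, and H6 is bonded to O6. On the right, S2 is bonded to C3, the former H6 to C7, C7-C3 is drawn double, and S2-O6 has gone from single to double. The step drawn here, read from left to right, is a syn addition of a sulfenic acid to an alkyne over five centres, giving the vinyl sulfoxide.

The saddle point and the minima on both sides were optimised at B3LYP-D3(BJ)/def2-SVP, and each other level named here is a single point on those structures. Two questions are open. How high is the barrier, and how far does its number differ from level to level?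

A height needs a convention: the level is B3LYP-D3(BJ)/def2-SVP in the gas phase, the energies are given in electronic energy and a barrier is counted from the separated molecules, unless something else is named. The step has to pass a 7.2 kcal/mol barrier above the separated molecules, in electronic energy at B3LYP-D3(BJ)/def2-SVP in the gas phase. And what separates the two sides? The calculation has a reaction energy that comes to -24.3 kcal/mol between the separate, relaxed molecules of the two sides, in electronic energy at B3LYP-D3(BJ)/def2-SVP in the gas phase.

What does the dispersion term contribute to that barrier? At B3LYP-D3(BJ)/def2-SVP, in electronic energy, the D3(BJ) dispersion term lowers the barrier, counted from the separated molecules, by 6.9 kcal/mol. Removing the term leaves a 14.1 kcal/mol barrier above the separated molecules, in electronic energy at B3LYP/def2-SVP//B3LYP-D3(BJ)/def2-SVP in the gas phase. For the two sides, the companion figure is a reaction energy that comes to -16.8 kcal/mol between the separate, relaxed molecules of the two sides, in electronic energy at B3LYP/def2-SVP//B3LYP-D3(BJ)/def2-SVP in the gas phase.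

Now the basis set changes, with the dispersion term in place. This brings a 6.0 kcal/mol barrier above the separated molecules, in electronic energy at B3LYP-D3(BJ)/6-31G(d)//B3LYP-D3(BJ)/def2-SVP in the gas phase. Measured against the geometry's own level, how far is that? In electronic energy in the gas phase, the change from B3LYP-D3(BJ)/def2-SVP to B3LYP-D3(BJ)/6-31G(d)//B3LYP-D3(BJ)/def2-SVP lowers the barrier, counted from the separated molecules, by 1.2 kcal/mol. The two sides now stand apart by a reaction energy that comes to -30.7 kcal/mol between the separate, relaxed molecules of the two sides, in electronic energy at B3LYP-D3(BJ)/6-31G(d)//B3LYP-D3(BJ)/def2-SVP in the gas phase.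

What happens on that basis set with the term removed? The step then has a 13.0 kcal/mol barrier above the separated molecules, in electronic energy at B3LYP/6-31G(d)//B3LYP-D3(BJ)/def2-SVP in the gas phase. Again the shift has to be stated: in electronic energy in the gas phase, the change from B3LYP-D3(BJ)/def2-SVP to B3LYP/6-31G(d)//B3LYP-D3(BJ)/def2-SVP raises the barrier, counted from the separated molecules, by 5.8 kcal/mol. Its companion is a reaction energy that comes to -23.1 kcal/mol between the separate, relaxed molecules of the two sides, in electronic energy at B3LYP/6-31G(d)//B3LYP-D3(BJ)/def2-SVP in the gas phase.

Two levels remain, M06-2X/6-311+G(d,p) and ωB97X-D/def2-TZVP. The first assigns the step a 16.2 kcal/mol barrier above the separated molecules, in electronic energy at M06-2X/6-311+G(d,p)//B3LYP-D3(BJ)/def2-SVP in the gas phase. What is the shift? In electronic energy in the gas phase, the change from B3LYP-D3(BJ)/def2-SVP to M06-2X/6-311+G(d,p)//B3LYP-D3(BJ)/def2-SVP raises the barrier, counted from the separated molecules, by 9.0 kcal/mol. Between the two sides it has a reaction energy that comes to -18.8 kcal/mol between the separate, relaxed molecules of the two sides, in electronic energy at M06-2X/6-311+G(d,p)//B3LYP-D3(BJ)/def2-SVP in the gas phase. The second assigns a 12.9 kcal/mol barrier above the separated molecules, in electronic energy at ωB97X-D/def2-TZVP//B3LYP-D3(BJ)/def2-SVP in the gas phase. And its shift? In electronic energy in the gas phase, the change from B3LYP-D3(BJ)/def2-SVP to ωB97X-D/def2-TZVP//B3LYP-D3(BJ)/def2-SVP raises the barrier, counted from the separated molecules, by 5.7 kcal/mol. For the two sides, it closes with a reaction energy that comes to -30.1 kcal/mol between the separate, relaxed molecules of the two sides, in electronic energy at ωB97X-D/def2-TZVP//B3LYP-D3(BJ)/def2-SVP in the gas phase.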